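Take the drawing first, and ask which groups sit on the reacting atoms: `C/[N+:9]([O-:7])=[CH:4]/C1CC1.C/[CH:2]=[CH:3]\OC(F)(F)F>>C[N:9]1[O:7][C@H:3](OC(F)(F)F)[C@H:2](C)[C@H:4]1C1CC1`. In the first molecule C4 carries a cyclopropyl ring and one hydrogen, and it is double-bonded to N9. N9 carries a methyl group and O7, with a formal plus on N9 and a formal minus on O7. In the second molecule C2 and C3 share a double bond. C2 bears a methyl group and C3 bears a trifluoromethoxy group, the two drawn cis. As drawn, from left to right, this step is a 1,3-dipolar cycloaddition of a nitrone to an alkene.

What has to change? C4-C2 forms and O7-C3 forms. C4-N9 drops to a single bond, and C2-C3 drops to a single bond. The product holds a five-membered ring, with N9 and O7 side by side in it.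

What would you expect before any calculation? The forecaster reasoned that the trifluoromethyl group would temper the donor strength of the ether oxygen. It reasoned that the path would be a fairly synchronous one. It expected the cis substituents to raise the barrier somewhat above that of a terminal alkene.

And the energy of the whole step? The forecaster reasoned that two pi bonds would be traded for two new sigma bonds. It expected a strongly exothermic step, tempered by the weak nitrogen-oxygen single bond that would remain. The forecaster thought that the substituted ring would cost some energy as well.

Now turn to the saddle point itself. The setting, unless another is named: electronic energy, ωB97M-V/def2-TZVP//B3LYP-D3(BJ)/def2-SVP, the gas phase, with a barrier measured from the separated molecules. The calculation gives a 15.9 kcal/mol barrier at ωB97M-V/def2-TZVP//B3LYP-D3(BJ)/def2-SVP in the gas phase, in electronic energy, above the separated molecules. The blind forecast of 17.0 kcal/mol for the barrier in electronic energy above the separated molecules at ωB97M-V/def2-TZVP//B3LYP-D3(BJ)/def2-SVP in the gas phase turned out 1.1 kcal/mol too high, which counts as a hit.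

Which of the possible figures is the barrier? Every one of them belongs to this one saddle point. Put in the zero-point energy and you have a 17.3 kcal/mol barrier at ωB97M-V/def2-TZVP//B3LYP-D3(BJ)/def2-SVP in the gas phase, in electronic energy with zero-point energy, above the separated molecules. Next comes a 16.6 kcal/mol barrier at ωB97M-V/def2-TZVP//B3LYP-D3(BJ)/def2-SVP in the gas phase, in enthalpy, above the separated molecules. For free energy you have a 31.7 kcal/mol barrier at ωB97M-V/def2-TZVP//B3LYP-D3(BJ)/def2-SVP in the gas phase, in free energy (harmonic, 1 atm), above the separated molecules.

What about the soft vibrations? The treatment of low modes after Grimme gives each vibration an entropy between that of a harmonic oscillator and that of a free rotor, the softer the vibration the closer to the rotor, while zero-point energy and enthalpy stay harmonic. Use that treatment and you get a 31.9 kcal/mol barrier at ωB97M-V/def2-TZVP//B3LYP-D3(BJ)/def2-SVP in the gas phase, in free energy (low modes after Grimme, 1 atm), above the separated molecules.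

And the standard state? Harmonic free energy at the other standard state gives a 29.8 kcal/mol barrier at ωB97M-V/def2-TZVP//B3LYP-D3(BJ)/def2-SVP in the gas phase, in free energy (harmonic, 1 M), above the separated molecules. Low modes after Grimme at that standard state give a 30.0 kcal/mol barrier at ωB97M-V/def2-TZVP//B3LYP-D3(BJ)/def2-SVP in the gas phase, in free energy (low modes after Grimme, 1 M), above the separated molecules.

Where does the step lead? The path ends with a reaction energy of -26.3 kcal/mol at B3LYP-D3(BJ)/def2-SVP in the gas phase, in electronic energy, between the minima at the two ends of the path. It also shows a reaction energy of -33.4 kcal/mol at ωB97M-V/def2-TZVP//B3LYP-D3(BJ)/def2-SVP in the gas phase, in electronic energy, between the minima at the two ends of the path. The step has a reaction energy of -40.0 kcal/mol at ωB97M-V/def2-TZVP//B3LYP-D3(BJ)/def2-SVP in the gas phase, in electronic energy, between the separate, relaxed molecules of the two sides. The blind forecast of -27.0 kcal/mol for the reaction energy in electronic energy between the separate, relaxed molecules of the two sides at ωB97M-V/def2-TZVP//B3LYP-D3(BJ)/def2-SVP in the gas phase turned out 13.0 kcal/mol too high.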